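The ring of atoms in which the bonds change has five members at the saddle point of `C[CH:8]=[N+:1]=[N-:9].COC(=O)[CH:5]=[C:2](C)C>>COC(=O)[C@@H:5]1[C@H:8](C)[N:1]=[N:9][C:2]1(C)C`: C8, N1 and N9 come from `C[CH:8]=[N+:1]=[N-:9]`, and C5 and C2 come from `COC(=O)[CH:5]=[C:2](C)C`. The step drawn here, read from left to right, is a 1,3-dipolar cycloaddition of a diazo compound to an alkene. The structures show what has to happen. C8 carries a hydrogen and a methyl group and is double-bonded to N1, while N9 is the terminal nitrogen of the chain. C5 carries a hydrogen and the ester group, and C2 carries two methyl groups. Two bonds form: C8-C5 joins the methyl-bearing carbon of the chain to the ester-bearing alkene carbon, and N9-C2 joins the terminal nitrogen to the alkene carbon with the two methyl groups. C8-N1 drops to a single bond, and C5-C2 drops to a single bond. The drawn product therefore contains a ring of carbon and nitrogen atoms, with a double bond between the two nitrogens and the ester group still on C5.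

The saddle point and the minima on both sides were optimised at B3LYP-D3(BJ)/def2-SVP in gas phase. The saddle point is s-cis: the non-reacting carbonyl group on C5 has its oxygen on the same side of its bond to C5 as the double bond C5-C2. Each other level is a single point on those structures. Several questions are open. How high is the barrier at the level of the optimisation, and what energy separates the two sides of the reaction? What do B3LYP-D3(BJ)/def2-TZVP, M06-2X/def2-TZVP and ωB97M-V/def2-TZVP give for the same two quantities, and how far does each barrier lie from the first?

Unless something else is named, an energy here is an electronic energy at B3LYP-D3(BJ)/def2-SVP in the gas phase, and a barrier is counted from the separated molecules. The calculation gives a barrier of 8.8 kcal/mol in electronic energy above the separated molecules at B3LYP-D3(BJ)/def2-SVP in the gas phase. For the two ends of the step, it gives a reaction energy in electronic energy between the separate, relaxed molecules of the two sides at B3LYP-D3(BJ)/def2-SVP in the gas phase that comes to -31.1 kcal/mol.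

The first single point keeps the functional of the optimisation and exchanges the basis set. It yields a barrier of 12.0 kcal/mol in electronic energy above the separated molecules at B3LYP-D3(BJ)/def2-TZVP//B3LYP-D3(BJ)/def2-SVP in the gas phase. The two ends of the step now stand at a reaction energy in electronic energy between the separate, relaxed molecules of the two sides at B3LYP-D3(BJ)/def2-TZVP//B3LYP-D3(BJ)/def2-SVP in the gas phase that comes to -26.5 kcal/mol. Set against B3LYP-D3(BJ)/def2-SVP, B3LYP-D3(BJ)/def2-TZVP//B3LYP-D3(BJ)/def2-SVP raises the barrier, counted from the separated molecules, by 3.2 kcal/mol, both in electronic energy in the gas phase.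

The second single point keeps this basis set and exchanges the functional. It delivers a barrier of 13.7 kcal/mol in electronic energy above the separated molecules at M06-2X/def2-TZVP//B3LYP-D3(BJ)/def2-SVP in the gas phase. For the whole step there is a reaction energy in electronic energy between the separate, relaxed molecules of the two sides at M06-2X/def2-TZVP//B3LYP-D3(BJ)/def2-SVP in the gas phase that comes to -34.2 kcal/mol. Set against B3LYP-D3(BJ)/def2-SVP, M06-2X/def2-TZVP//B3LYP-D3(BJ)/def2-SVP raises the barrier, counted from the separated molecules, by 4.9 kcal/mol, both in electronic energy in the gas phase.

The third single point, again on the same structures, brings a barrier of 12.3 kcal/mol in electronic energy above the separated molecules at ωB97M-V/def2-TZVP//B3LYP-D3(BJ)/def2-SVP in the gas phase. The two sides of the reaction are separated by a reaction energy in electronic energy between the separate, relaxed molecules of the two sides at ωB97M-V/def2-TZVP//B3LYP-D3(BJ)/def2-SVP in the gas phase that comes to -38.2 kcal/mol. Set against B3LYP-D3(BJ)/def2-SVP, ωB97M-V/def2-TZVP//B3LYP-D3(BJ)/def2-SVP raises the barrier, counted from the separated molecules, by 3.5 kcal/mol, both in electronic energy in the gas phase.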